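Question: in the step `CN(C)C(=O)[C:3]1=[C:5](Cl)[CH2:7][N:6]=[N:2][CH2:9]1>>CN(C)C(=O)[C:3]([C:5](Cl)=[CH2:7])=[CH2:9].[N:6]#[N:2]`, which bonds change, and how high is the barrier?

Two bonds have to break, C7-N6 and C9-N2, and no bond forms between atoms that are unconnected in the reactant. What has to be made is bond order between atoms that are already neighbours. C7-C5 rises to a double bond, and C3-C9 rises to a double bond. N2-N6, a double bond as drawn, becomes a triple bond. C5-C3 drops to a single bond.

The reactant is a six-membered ring of four carbons and two nitrogens, running C3, C5, C7, N6, N2, C9 and back to C3. C3 carries the dimethylamide group, C5 carries the chlorine, and C7 and C9 are methylene carbons, each bonded to one nitrogen of the azo unit. The two carbon-nitrogen bonds differ as drawn: C7 is bonded to C5, which bears the chlorine, and C9 is bonded to C3, which bears the dimethylamide group.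

Now the bookkeeping atom by atom. C7 gives up its bond to N6 and takes a second bond to C5. C9 gives up its bond to N2 and takes a second bond to C3. N6 and N2 each give up a bond to carbon, take a further bond to each other and leave as dinitrogen, `N#N`. No hydrogen moves, the chlorine stays on C5, the dimethylamide group stays on C3, and no atom carries a formal charge on either side. The carbons that remain form an open chain, C7, C5, C3, C9, with a double bond at each end: the conjugated diene `C=C(Cl)C(=C)C(=O)N(C)C`.

What remains is the height of the barrier to this change.

Energies are electronic, at B3LYP-D3(BJ)/def2-SVP; the barrier is counted from the minimum at the reactant end of the path; each number in a solvent rests on single points at the gas-phase geometries and is set against the gas phase; 0.5 kcal/mol or less counts as about the same.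

In the calculation, the loss of dinitrogen has a barrier of 11.3 kcal/mol in the gas phase.

In the conductor-like model acetonitrile raises the barrier by 1.1 kcal/mol and toluene raises it by 0.7 kcal/mol.

In SMD acetonitrile raises the barrier by 1.7 kcal/mol and toluene raises it by 1.1 kcal/mol.

For acetonitrile SMD leaves the barrier 0.6 kcal/mol above the conductor-like model's, the larger of the two gaps between the models.

The charges are IAO charges.

The labelled atoms are C3, C5, C7, N6, N2 and C9, the ring atoms of the reactant as drawn, and the bonds that change at them are C7-N6, C9-N2, C7-C5, C3-C9, N2-N6 and C5-C3.

Signs aside, the labelled atoms bear about as much charge at the transition state as at the reactant end of the path.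

Take 100 steps computed alike whose labelled atoms bear about as much charge, signs aside, at the transition state: acetonitrile in the conductor-like model lowers the barrier in 51 of them, leaves it about the same in 33 and raises it in 16; this step is among the 16 with the higher barrier; in SMD acetonitrile raises this step's barrier.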